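Bonds to make in `COc1cccc([C:7]#[N+:6][S-:3])c1.C[C:5]#[C:1]Br>>COc1cccc(-[c:7]2[n:6][s:3][c:5](C)[c:1]2Br)c1`: C7-C1 and S3-C5. Bonds to break outright: none. C7-N6 and C1-C5 are triple bonds on the left and lose order on the way to the right, so every atom of the two reacting units stays attached to its old neighbours.

Now the left side, partner by partner. One is a nitrile sulfide. Its aryl ring carries a methoxy group meta to C7. C7 is triple-bonded to N6, which bears a formal plus charge, and N6 is singly bonded to S3, which bears a formal minus charge. That gives a chain of three atoms, C7, N6, S3, and each end of the chain takes one new bond.

The other partner is bromopropyne. C1 and C5 are the triple-bonded pair, with bromine on C1 and a methyl group on C5. Each of these two carbons takes one new bond as well.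

Three atoms from one partner and two from the other make five, and the right side is a five-membered ring, an isothiazole, running C7, N6, S3, C5, C1 and back to C7. Careful with the pairing as drawn: the sulfur ends up on the methyl-bearing carbon, and the aryl-bearing carbon ends up on the bromine-bearing one. The bromine on C1 therefore stands between C7 and C5 in the product.

This is a single step with one saddle point, and the question now is the height of that saddle point.

No structure was relaxed in a solvent: each number there rests on single points at the gas-phase geometries and is set against the gas phase; energies are electronic, at B3LYP-D3(BJ)/def2-SVP, the barrier counted from the complex of the two partners; 0.5 kcal/mol or less counts as about the same.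

The calculation finds a barrier of 17.6 kcal/mol in the gas phase for this step.

N6 stands between C7 and S3 on both sides of the arrow.

The conductor-like model raises the barrier by 0.7 kcal/mol in acetonitrile and raises it by 0.3 kcal/mol in toluene: the second counts as about the same as in the gas phase.

SMD raises the barrier by 0.5 kcal/mol in acetonitrile and raises it by 0.4 kcal/mol in toluene: both count as about the same as in the gas phase.

Which of the two continuum models is used, the conductor-like one or SMD, moves the barrier by no more than 0.5 kcal/mol for either solvent.

C7 keeps the aryl ring on both sides of the arrow as well.

By charge is meant the IAO charge.

Labelled atoms, as drawn: C7, N6 and S3 are the carbon, nitrogen and sulfur of the nitrile sulfide unit, C5 and C1 are the alkyne carbons, and at them C7-C1 and S3-C5 form while C7-N6 and C1-C5 lose order.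

At the transition state the labelled atoms bear about as much charge, signs aside, as at the reactant end of the path.

In every 100 steps computed alike whose labelled atoms bear about as much charge, signs aside, at the transition state, acetonitrile in the conductor-like model lowers the barrier in 46, raises it in 18 and leaves it about the same in 36: this step belongs to the 18 with the higher barrier; in SMD acetonitrile leaves this step's barrier about the same.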